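Which bonds change in the step `CCOC(=O)c1ccc(-[c:1]2[n:3][n:9][n:6](C)[n:8]2)o1>>CCOC(=O)c1ccc([C:1]#[N+:8][N-:6]C)o1.[N:3]#[N:9]`, and how does the calculated result for this step stand within its class?

The reacting carbon C1 carries a furan ring, bonded through a ring carbon next to the furan oxygen, and the reacting nitrogen N6 carries a methyl group. The step drawn here, read from left to right, is a loss of dinitrogen from a 2-substituted tetrazole to a nitrile imine.

The reactant `CCOC(=O)c1ccc(-[c:1]2[n:3][n:9][n:6](C)[n:8]2)o1` has an ethyl ester group on the other furan carbon next to the oxygen. Its tetrazole is a five-membered ring of C1 and four nitrogens, linked in the order C1, N3, N9, N6, N8, with N8 closing back onto C1. N3, N9 and N8 bear no substituent.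

Two bonds break, C1-N3 and N6-N9, and both lie in the tetrazole ring. The cut at these two places removes N3 and N9 as one unit, the product `[N:3]#[N:9]`, in which N3-N9 is drawn as a triple bond. No pair of atoms is newly joined on the product side, as C1-N8 and N3-N9 are bonds of the reactant already.

The other product, `CCOC(=O)c1ccc([C:1]#[N+:8][N-:6]C)o1`, is an open chain on the same furan carbon. In it C1 is drawn with a triple bond to N8, N8 is bonded to N6, and N6 ends the chain with its methyl group. The drawing puts a formal positive charge on N8 and a formal negative charge on N6.

The comparison is of electronic energies in the gas phase; a reaction energy is the difference between the separate, relaxed molecules of the two sides; both levels are run on one set of geometries, from B3LYP-D3(BJ)/def2-SVP. At B3LYP-D3(BJ)/def2-SVP this step's reaction energy is 24.6 kcal/mol; at B3LYP-D3(BJ)/def2-TZVP it is 17.5 kcal/mol, a shift of -7.1 kcal/mol. Among the 274 steps counted for this class, shifts run from -7.6 kcal/mol to -6.4 kcal/mol in eight cases of ten, with a median of -7.1 kcal/mol; this step, one of those counted, lies inside that span. On a further step of the class, take 7.1 kcal/mol off the value at B3LYP-D3(BJ)/def2-SVP, and the result estimates its reaction energy at B3LYP-D3(BJ)/def2-TZVP, give or take 0.7 kcal/mol, as far as that span reaches from the median; such a margin covers the move from one level to the other and says nothing of the error left at the second. Worked on this step, 24.6 kcal/mol less 7.1 kcal/mol makes 17.5 kcal/mol: the value at B3LYP-D3(BJ)/def2-TZVP, to the tenth.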